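The bonds to be made and broken are read from the labels of `C[C:6](=[CH2:8])[CH2:1][CH:3](C)[NH:4]C>>C[C:6]([CH3:8])=[CH2:1].C/[N:4]=[CH:3]/C`: C8-H4 forms, while N4-H4 and C3-C1 break. The bonds that change in this step: a carbon-hydrogen bond forms, a carbon-carbon bond breaks, a hydrogen-nitrogen bond breaks, a carbon-carbon single bond becomes a double bond, a carbon-nitrogen single bond becomes a double bond and a carbon-carbon double bond becomes a single bond; the members of its class, steps that start from one molecule, drawn from two public data sets and recomputed here, share this pattern. Membership goes by the changing bonds and by which of them share an atom, not by what else the molecule bears; the largest member has 10 non-hydrogen atoms.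

What is the reactant? It is a single open-chain molecule, a secondary amine with a carbon-carbon double bond at the end of its chain. N4 bears a methyl group, H4 and C3. C3 bears a methyl group and one hydrogen, and it is joined to the methylene carbon C1. C1 is joined to C6, which bears a methyl group and the double bond to the methylene end C8.

Which atoms make up the ring of the reacting atoms? At the saddle point C1, C3, N4, H4, C8 and C6 form a ring of six atoms.

What comes out? Two molecules. In isobutene C6-C1 rises to a double bond, C8-C6 drops to a single bond, and C8 bears three hydrogens as a new methyl group. In the imine C3-N4 rises to a double bond, and N4 bears its methyl group and no hydrogen.

In this class one molecule passes through the saddle point; level, geometries and harmonic frequencies: B3LYP-D3(BJ)/def2-SVP, gas phase; both barriers count from the minimum at the reactant end of the path. At absolute zero the vibrations still hold energy, the zero-point energy; its change up to the saddle point corrects the electronic barrier. This step's barrier: 41.8 kcal/mol in electronic energy, 36.9 kcal/mol with zero-point energy; the correction is -4.9 kcal/mol. In the 44 steps counted for this class the median correction is -4.6 kcal/mol, four in five from -5.4 kcal/mol to -3.5 kcal/mol; this step's correction lies inside that range. With 4.6 kcal/mol taken off, the electronic barrier met the barrier with zero-point energy within 1.1 kcal/mol in at least four of five counted steps; the same serves for a further step of the class. Here: 37.2 kcal/mol with the median correction, 36.9 kcal/mol by the calculation: 0.3 kcal/mol apart, inside the margin.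

How often such an estimate holds was counted on some computed cases of the class; for further cases it may hold less often.

On the same geometries the more reliable ωB97M-V/def2-TZVP gives this step an electronic barrier of 49.3 kcal/mol.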